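`COc1ccccc1[C:6](=[S:4])[O:2][c:9]1ccccc1`

Notes to self on this one. C6 is the centre of the drawing: it carries S4 through a double bond, O2 through a single bond, and a benzene ring with a methoxy group on the ring carbon next door. O2 also sits on C9, a carbon of an unsubstituted phenyl ring. The chain S4, C6, O2, C9 runs through four atoms. Drawn out, the step is `COc1ccccc1[C:6](=[S:4])[O:2][c:9]1ccccc1>>COc1ccccc1[C:6]([S:4][c:9]1ccccc1)=[O:2]`. The step drawn here, read from left to right, is a 1,3 shift of an aryl group from oxygen to sulfur in O-aryl thiono compounds.

Reading left to right, C9-S4 forms and C9-O2 breaks. O2-C6 rises to a double bond and C6-S4 drops to a single bond. The methoxy-bearing ring stays on C6 in both structures, and the phenyl ring ends up on sulfur.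

The saddle point and the minima on both sides were optimised at B3LYP-D3(BJ)/def2-SVP in the gas phase; every other level below is a single point on those geometries. Two things are open. How high is the saddle point at the geometry's own level, and what separates the two ends of the step? And how far do those numbers differ from level to level?

For all that follows, unless something else is named, an energy here is an electronic energy at B3LYP-D3(BJ)/def2-SVP in the gas phase and a barrier is counted from the reactant at its lowest located minimum. The saddle point comes out with a barrier of 38.9 kcal/mol in electronic energy above the reactant at its lowest located minimum at B3LYP-D3(BJ)/def2-SVP in the gas phase. Going across to `COc1ccccc1C(=O)Sc1ccccc1`, the calculation finds a reaction energy of -11.7 kcal/mol in electronic energy between the reactant and the product, each at its lowest located minimum at B3LYP-D3(BJ)/def2-SVP in the gas phase.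

Now the other levels, one change at a time. Start with the level that shares its basis set with the geometry's own: B3LYP/def2-SVP. What barrier belongs to it? The answer is a barrier of 38.9 kcal/mol in electronic energy above the reactant at its lowest located minimum at B3LYP/def2-SVP//B3LYP-D3(BJ)/def2-SVP in the gas phase. For the two ends of the step there is a reaction energy of -11.4 kcal/mol in electronic energy between the reactant and the product, each at its lowest located minimum at B3LYP/def2-SVP//B3LYP-D3(BJ)/def2-SVP in the gas phase. In electronic energy in the gas phase, the change from B3LYP-D3(BJ)/def2-SVP to B3LYP/def2-SVP//B3LYP-D3(BJ)/def2-SVP moves the barrier, counted from the reactant at its lowest located minimum, by 0.0 kcal/mol: the two values count as about the same.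

Next, a change of basis set, to B3LYP-D3(BJ)/def2-TZVP. What does this level make of the saddle point? It has a barrier of 37.4 kcal/mol in electronic energy above the reactant at its lowest located minimum at B3LYP-D3(BJ)/def2-TZVP//B3LYP-D3(BJ)/def2-SVP in the gas phase. The two ends of the step come with a reaction energy of -13.5 kcal/mol in electronic energy between the reactant and the product, each at its lowest located minimum at B3LYP-D3(BJ)/def2-TZVP//B3LYP-D3(BJ)/def2-SVP in the gas phase. In electronic energy in the gas phase, the change from B3LYP-D3(BJ)/def2-SVP to B3LYP-D3(BJ)/def2-TZVP//B3LYP-D3(BJ)/def2-SVP lowers the barrier, counted from the reactant at its lowest located minimum, by 1.5 kcal/mol.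

Then another functional with that basis set, ωB97M-V/def2-TZVP. What are the two numbers here? The saddle point stands at a barrier of 41.3 kcal/mol in electronic energy above the reactant at its lowest located minimum at ωB97M-V/def2-TZVP//B3LYP-D3(BJ)/def2-SVP in the gas phase. The ends of the step give a reaction energy of -12.3 kcal/mol in electronic energy between the reactant and the product, each at its lowest located minimum at ωB97M-V/def2-TZVP//B3LYP-D3(BJ)/def2-SVP in the gas phase. In electronic energy in the gas phase, the change from B3LYP-D3(BJ)/def2-SVP to ωB97M-V/def2-TZVP//B3LYP-D3(BJ)/def2-SVP raises the barrier, counted from the reactant at its lowest located minimum, by 2.4 kcal/mol.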